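`COC(=O)C[N:5]=[N+:6]=[N-:2].C/[CH:7]=[CH:9]/C`

Notes to self on this azide and alkene pair, structures only to begin with. N5 is the azide nitrogen that carries a methylene group, and that methylene carries the methyl ester group, which puts the ester carbonyl carbon two bonds from N5. N5 is joined to the central nitrogen N6, drawn with a formal plus charge, and N6 to the terminal nitrogen N2, drawn with a formal minus charge. N2 carries nothing else. On the other partner, C7 and C9 are the two carbons of the double bond. Each bears one hydrogen and one methyl group, and the two methyl groups are drawn trans. The two carbons carry the same groups, so only the labels tell them apart.

The whole step as drawn: `COC(=O)C[N:5]=[N+:6]=[N-:2].C/[CH:7]=[CH:9]/C>>COC(=O)C[N:5]1[N:6]=[N:2][C@H:9](C)[C@H:7]1C`. The step drawn here, read from left to right, is a 1,3-dipolar cycloaddition of an azide to an alkene.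

Reading the two sides against each other, N5-C7 forms and N2-C9 forms, so two new bonds link the partners. C7-C9 drops to a single bond. N5-N6 drops to a single bond as well. N6-N2 is drawn double in the product, and the formal charges are gone there. The product is a ring of five atoms. Each ring carbon keeps its methyl group and its hydrogen, and the methylene with its ester stays on the ring nitrogen.

Ground rules for the numbers: what follows is electronic energy at B3LYP-D3(BJ)/def2-SVP in the gas phase, with each barrier counted from the complex of the two partners, wherever nothing else is named. Also, by bond order is meant the Wiberg bond order in the IAO basis.

Now the path, starting with the pairs N5 and C7, N2 and C9. 23% of the way along the stretch of the path in which the bonds change, the electronic energy at B3LYP-D3(BJ)/def2-SVP in the gas phase lies 16.1 kcal/mol above the complex of the two partners; N5-C7 measures 2.37 Å (bond order 0.14), N2-C9 measures 2.35 Å (0.16).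

Where does the transition state lie? 42% of the stretch of the path in which the bonds change lies before the transition state.

How high is the barrier there? The calculation gives a 19.1 kcal/mol barrier in electronic energy above the complex of the two partners at B3LYP-D3(BJ)/def2-SVP in the gas phase. Right beside it stands a 23.7 kcal/mol barrier in electronic energy above the complex of the two partners at ωB97M-V/def2-TZVP//B3LYP-D3(BJ)/def2-SVP in the gas phase.

And how far have the bond orders of the two new bonds moved at that saddle point? At the transition state the two forming bonds stand, on average, at 34% of their change in bond order; under 40% counts as early and over 60% as late, so it is early; the per cent of the stretch measures something else, the place on the way. The path runs in one stage.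

Back to the same two pairs, N5 with C7 and N2 with C9. 49% of the way along the stretch of the path in which the bonds change, the electronic energy at B3LYP-D3(BJ)/def2-SVP in the gas phase lies 18.6 kcal/mol above the complex of the two partners; N5-C7 measures 2.13 Å (bond order 0.38), N2-C9 measures 2.07 Å (0.44).

At 49% of that stretch the path is not yet at its end: the energy there lies 42.6 kcal/mol above the minimum at the product end of the path. The calculation finds a reaction energy that comes to -24.0 kcal/mol in electronic energy between the minima at the two ends of the path at B3LYP-D3(BJ)/def2-SVP in the gas phase.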